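`C/C(CC#N)=[C:9]1/[CH2:6][C:3](=O)[O:1]1`

A carbonyl oxygen sits on C3 and a substituted alkylidene carbon on C9 in the reactant of `C/C(CC#N)=[C:9]1/[CH2:6][C:3](=O)[O:1]1>>CC(CC#N)=[C:9]=[CH2:6].O=[C:3]=[O:1]`. As drawn, from left to right, this step is a loss of carbon dioxide from a 4-alkylidene beta-lactone to an allene. The reactant holds a four-membered ring of O1, C3, C6 and C9: the ring oxygen O1 links the carbonyl carbon C3 to C9, and the methylene carbon C6 links C3 to C9 along the other edge. Outside the ring, C9 is doubly bonded to a carbon that bears a methyl group and a cyanomethyl group. Two opposite ring bonds break: C6-C3 and O1-C9. The ring opens into two molecules. C6-C9 rises to a double bond, and C3-O1 rises to a double bond. In the allene `[CH2:6]=[C:9]=C(C)CC#N`, C9 now bears two double bonds, one to the terminal methylene C6 and one to the carbon with the methyl and cyanomethyl groups. In the carbon dioxide `O=[C:3]=[O:1]`, C3 bears two doubly bonded oxygens, O1 and the former carbonyl oxygen. In this class one molecule passes through the saddle point; level, geometries and harmonic frequencies: B3LYP-D3(BJ)/def2-SVP, gas phase; both barriers count from the reactant at its lowest located minimum. No vibration is ever at rest; what all of them keep at absolute zero is the zero-point energy, and its change enters the barrier. The electronic barrier of this step, 49.0 kcal/mol, becomes 46.0 kcal/mol with zero-point energy: the correction amounts to -3.0 kcal/mol. Counted over 60 of the class's steps, the correction has a median of -3.0 kcal/mol; the middle four fifths reach from -3.3 kcal/mol to -2.7 kcal/mol; the step told here lies inside that range. With 3.0 kcal/mol taken off, the electronic barrier met the barrier with zero-point energy within 0.3 kcal/mol in at least four of five counted steps; the same serves for a further step of the class. Here: 49.0 kcal/mol less 3.0 kcal/mol leaves 46.0 kcal/mol, against 46.0 kcal/mol computed: 0.0 kcal/mol apart, inside the margin.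

How often such an estimate holds was counted on some computed cases of the class; for further cases it may hold less often.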